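`C=[C:4]=[C:2](N)[O:3][C:5](C)=O`

C5-O3 is the bond that breaks in the opening step of this chain of steps, and the place to begin is where it sits in `C=C=C(N)OC(C)=O`. With labels on the atoms that take part, the molecule reads `C=[C:4]=[C:2](N)[O:3][C:5](C)=[O:9]`. C5 is the carbonyl carbon of an acetyl group: it bears a methyl group, the carbonyl oxygen O9 and the single-bonded oxygen O3. O3 is attached in turn to C2, a carbon that also bears an amino group and is one terminus of an allene. C4 is the central allene carbon, doubly bonded to C2 on one hand and to a methylene group on the other. Read along the bonds, C5, O3, C2 and C4 stand in a row, and the two outer atoms of that row, C5 and C4, are not bonded to each other.

In step 1 C5-C4 forms and C5-O3 breaks. The acetyl group stands on oxygen in the reactant and on carbon in the product, and at the saddle point the reacting atoms form a ring of four atoms. The product is `C=C(C(C)=O)C(N)=O`, or with labels `C=[C:4]([C:2](N)=[O:3])[C:5](C)=[O:9]`. Several things can be read off this drawing. C4 is bonded to three carbons: the methylene carbon by a double bond, C5 and C2 by single bonds. C2-C4 drops to a single bond and C2-O3 rises to a double bond, and with that the allene of the reactant has given place to one alkene flanked by two carbonyl groups. One of them is the ketone at C5, with its methyl group and O9; its neighbour is the primary amide at C2, with O3 and the amino group.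

How far has each of these four bonds come at the saddle point? The charges are IAO charges and the bond orders are of Wiberg's kind, in the IAO basis, at B3LYP-D3(BJ)/def2-SVP on the data set's geometries. The calculation finds C5-O3 with a bond order of 0.61 at the saddle point of step 1 and C5-C4 with a bond order of 0.32. The two bonds whose order alone changes stand beside them, C2-C4 with a bond order of 1.29 and C2-O3 with a bond order of 1.23. In distance, the four-membered ring has lengths of 1.63 Å for C5-O3 and 2.13 Å for C5-C4.

The labels are carried from one step into the next, so that an atom has one label throughout. Where a molecule has several like atoms, which of them gets the label is our convention, no finding. With that said, the second step is read off the dicarbonyl compound. Its carbonyl oxygen O9 sits on C5, C5 on C4, and C4 on the amide carbon C2; O9 and C2 are the unbonded outer atoms of this row. In step 2 C2-O9 forms and C2-C4 breaks. Here the group that changes place is the carbamoyl group, C2 with its amino group and O3: it stands on carbon in the reactant and on oxygen in the product. At the saddle point of the second step the reacting atoms form a ring of four atoms. The product is `C=C=C(C)OC(N)=O`, with labels `C=[C:4]=[C:5](C)[O:9][C:2](N)=[O:3]`. C5-C4 rises to a double bond and C5-O9 drops to a single bond. C4 is the central carbon of an allene in this product, C5 is the allene carbon that bears the methyl group and O9, and O9 bridges to the carbamoyl carbon C2.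

What does the second saddle point show for these bonds? The forming and the breaking bond appear as C2-O9 with a bond order of 0.49 at the saddle point of step 2 and C2-C4 with a bond order of 0.34. Next to them come C5-C4 with a bond order of 1.35 and C5-O9 with a bond order of 1.38. The ring has lengths of 1.73 Å for C2-O9 and 2.12 Å for C2-C4.

From the first structure to the last, by the labels: C5-C4 and C2-O9 are there at the end and were not at the start; C5-O3 and C2-C4 were there at the start and are not at the end. Seen as whole molecules, the two outer structures of the chain are built on one plan: an allene carbon bearing an acyloxy group and one further substituent. In the opening structure that pair is acetoxy and amino; in the closing one it is carbamoyloxy and methyl. How high do the two saddle points stand, and where does the dicarbonyl compound between them lie?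

The energies come with their conventions and their origin, and then as one block. The energies are electronic energies, without zero-point or thermal corrections; the level is B3LYP-D3/TZVP, the medium the gas phase; a barrier counts from the molecule before its step, optimised on its own. The energies are the RGD1 data set's own, at B3LYP-D3/TZVP; the set tied each saddle point to its reaction by a trained classifier and reports no path followed from any of them at a DFT level; bond orders and charges are ours, at B3LYP-D3(BJ)/def2-SVP on its geometries. The data set lists step 1 in the opposite direction: there the side told here as the reactant is listed as the product, and the barrier told here is counted from the data set's own energies of the saddle point and of that side. The data set computed each step by itself, as a separate entry. Laying them end to end is our doing: one entry's product is the next entry's reactant, and its energies in the two entries agree within 0.05 kcal/mol. Nothing in the numbers says that a molecule would take this road. Step by step, in kcal/mol from the starting molecule, a minus sign for below: barrier 24.0, saddle point 24.0, product -36.8; barrier 72.4, saddle point 35.6, product -10.6.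

The remaining statements take up the compound in the middle, the second saddle point and the closing structure in turn. From the product of step 1 the way back is lower than the way on: 60.8 kcal/mol back over step 1's saddle point, 72.4 kcal/mol on over step 2's. In detail, the product of step 1 lies 36.8 kcal/mol below the starting molecule; step 2's barrier is 72.4 kcal/mol; so its saddle point lies 35.6 kcal/mol above the starting molecule. Judged by electronic energy, step 2 is the slowest step of this chain: its barrier, 72.4 kcal/mol, is the largest, and it is also the largest rise to any later saddle point. For the closing structure, the end of this chain lies 10.6 kcal/mol below the starting molecule. And the saddle point of step 2, 35.6 kcal/mol above the starting molecule, is the highest point of this chain.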